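Start with what is drawn. The reactant `C[C:2]1=[CH:7][CH:1](O)[NH:5][NH:8]1` is a ring of five atoms. C1 carries a hydroxyl group and a hydrogen and is bonded to C7 on one side and to N5 on the other. N5 and N8 are neighbours, each with one hydrogen. N8 is attached to C2, which bears the methyl group and is drawn with a double bond to C7. In the product `[H]/[N:5]=[NH+:8]\[C:2](C)=[CH:7]/[CH-:1]O` the ring is gone. C1-N5 breaks, and no new bond is drawn in its place, so the five atoms end as an open chain. The drawing puts a negative formal charge on C1, which keeps its hydroxyl group, and a positive formal charge on N8. N5-N8 rises to a double bond. The five reacting atoms also make up the ring of the transition state.

What would one expect from these drawings alone? The forecaster reasoned that the electrons of the breaking bond would stay on C1 and that the lone pair of N8 would come to the help of N5. It argued that separating charges with no surrounding medium to steady them should cost a great deal of energy. The forecaster mistakenly thought the neighbouring alkene would do little for the carbanion, which is in fact allylic and stabilised by conjugation through that alkene, and it thought the cationic nitrogen end would be a costly group as well. The forecaster judged that opening the ring would give back little energy. On the position, the forecaster expected the top of the path to look like the open chain, with the charges mostly developed there. The forecaster also reasoned that the shifts at N8 and C1 would go along continuously with the stretching of the one bond, so it expected no plateau and no hidden intermediate.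

Now to the path itself, with two conventions in front: energies are given in electronic energy at B3LYP-D3(BJ)/def2-SVP in the gas phase, unless something else is named, and a barrier is counted from the minimum at the reactant end of the path. Also, the bond orders are of Wiberg's kind, in the IAO basis and the charges are IAO charges.

The thing to watch is the distance between C1 and N5 as the ring opens. At the top of the path the ring bond stands like this: 53% into the stretch of the path in which the bonds change, the electronic energy at B3LYP-D3(BJ)/def2-SVP in the gas phase stands at 37.5 kcal/mol above the minimum at the reactant end of the path; C1-N5 is 2.35 Å long (bond order 0.39). For the ring opening the calculation gives a 37.5 kcal/mol barrier in electronic energy above the minimum at the reactant end of the path at B3LYP-D3(BJ)/def2-SVP in the gas phase. On the same geometries, a second method gives a 45.5 kcal/mol barrier in electronic energy above the minimum at the reactant end of the path at ωB97M-V/def2-TZVP//B3LYP-D3(BJ)/def2-SVP in the gas phase. On the height, the blind forecast of 48.0 kcal/mol for the barrier in electronic energy above the minimum at the reactant end of the path at B3LYP-D3(BJ)/def2-SVP in the gas phase came out 10.5 kcal/mol too high.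

Where does this top lie, judged by the bonds? On that question, the blind forecast that the transition state would be late holds: judged by how far the bond changes have come, the transition state is late.

Next, look at the product end, where the chain is open and the question is what remains between C1 and N5. There, 99% into the stretch of the path in which the bonds change, the electronic energy at B3LYP-D3(BJ)/def2-SVP in the gas phase stands at 28.9 kcal/mol above the minimum at the reactant end of the path; C1-N5 is 2.88 Å long (bond order 0.16).

What is left to ask is how the path runs between its two ends, and here the blind forecast that the path would run in one stage holds: the path has a single stage.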